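Notes for later, starting from the drawing: `C[C:8](=[CH2:4])[O:5][CH2:9]/[CH:6]=[CH:7]/c1ccc(Br)cc1`. C8 carries a methyl group, a double bond to the methylene end C4 and a single bond to O5. O5 leads on to the methylene C9, and C9 is joined to C6. C6 and C7 share a trans double bond, and C7 carries the bromophenyl ring, with the bromine para to the chain. The only substituents on the six atoms C4, C8, O5, C9, C6 and C7 are the methyl group on C8 and the aryl group on C7; everything else on them is hydrogen.

The reaction as drawn: `C[C:8](=[CH2:4])[O:5][CH2:9]/[CH:6]=[CH:7]/c1ccc(Br)cc1>>C[C:8]([CH2:4][C@H:7](c1ccc(Br)cc1)[CH:6]=[CH2:9])=[O:5]`. C4-C7 forms and O5-C9 breaks, one new carbon-carbon bond for one carbon-oxygen bond lost. C8-O5 rises to a double bond, the carbonyl of the product. C9-C6 rises to a double bond. C4-C8 drops to a single bond. C6-C7 drops to a single bond. The product is `[CH2:9]=[CH:6][C@H:7]([CH2:4][C:8](C)=[O:5])c1ccc(Br)cc1`, a methyl ketone whose chain ends at C7, which bears the aryl and vinyl groups.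

Where is the fork, then? The bonds are the same on both paths, and so is the product; the paths go by the shape of the six-atom ring at the saddle point, boat in one and chair in the other. In a boat the six atoms lie roughly as in the boat form of cyclohexane, in a chair as in its chair form.

The forecaster reasoned that a chair would keep the two developing pi systems staggered. It reasoned that a boat would force eclipsing and bring the flagpole positions into contact. The forecaster expected that the bromophenyl group would sit pseudoequatorial in the chair. It thought that the methyl group on C8 would leave the ordering alone. The forecaster argued that the ring oxygen would soften the chair preference only slightly. The forecaster expected that the chair path would have the lower barrier. It expected a clear gap between the two transition states.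

Unless something else is named, barriers are counted from the reactant at its lowest located minimum and given in electronic energy, in the gas phase, at ωB97M-V/def2-TZVP//B3LYP-D3(BJ)/def2-SVP. The blind forecast that the chair path would have the lower barrier holds: the barrier in electronic energy above the reactant at its lowest located minimum at ωB97M-V/def2-TZVP//B3LYP-D3(BJ)/def2-SVP in the gas phase on the boat path, 35.4 kcal/mol, is higher than that on the chair path, 32.4 kcal/mol. On the size of the gap, the blind forecast of 5.0 kcal/mol for the gap by which the chair path would lie below the other, both barriers taken in electronic energy above the reactant at its lowest located minimum at ωB97M-V/def2-TZVP//B3LYP-D3(BJ)/def2-SVP in the gas phase, came out 2.0 kcal/mol too large, which counts as a hit.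

Putting the two paths side by side, the chair path is favoured over the boat path, of the paths computed. As a single gap, the barrier in electronic energy above the reactant at its lowest located minimum at ωB97M-V/def2-TZVP//B3LYP-D3(BJ)/def2-SVP in the gas phase of the boat path lies 3.0 kcal/mol above that of the chair path.

What sets the two saddle points apart? Before any talk of bonds, the convention: the charges are IAO charges and the bond orders are of Wiberg's kind, in the IAO basis, at B3LYP-D3(BJ)/def2-SVP. How far has each bond come? Take the boat path: at the boat transition state, C4-C7 is less advanced than O5-C9. The chair path comes next: at the chair transition state, O5-C9 is further along than C4-C7. For how evenly the two bonds move, the synchronicity at the chair transition state, 0.69, is larger than that at the boat transition state, 0.62. As for position along the path, the transition state is central in both paths. On the charges and the mean progress, the two paths are about the same in the mean share of their change in bond order that the two forming and breaking bonds have made, the charge on C4, the charge on O5, the charge on C9 and the charge on C7, all at the transition state.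

At the product end, the reaction energy in electronic energy between the reactant and the product, each at its lowest located minimum at ωB97M-V/def2-TZVP//B3LYP-D3(BJ)/def2-SVP in the gas phase on the chair path, -17.6 kcal/mol, and that on the boat path, -17.6 kcal/mol, are about the same. One more pair of barriers to keep: the barrier in electronic energy above the reactant at its lowest located minimum at B3LYP-D3(BJ)/def2-SVP in the gas phase on the chair path, 26.6 kcal/mol, is lower than that on the boat path, 28.5 kcal/mol.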